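`C[c:9]1[n:1][n:7][n:8](-c2cccc(-c3ccccn3)c2)[n:2]1`

Note to self: one saddle point here, so keep track of which barrier I am quoting.

The reactant is a tetrazole, a five-membered ring. A methyl group sits on C9, and N8 carries a phenyl ring that bears a pyridine ring. Going round the ring from C9, one way passes N1 and N7 to reach N8, and the other way passes N2 alone. The step as drawn is `C[c:9]1[n:1][n:7][n:8](-c2cccc(-c3ccccn3)c2)[n:2]1>>C[C:9]#[N+:2][N-:8]c1cccc(-c2ccccn2)c1.[N:1]#[N:7]`. As drawn, from left to right, this step is a loss of dinitrogen from a 2,5-disubstituted tetrazole to a nitrile imine.

Reading the drawing, C9-N1 and N8-N7 break, and N1 and N7 leave as dinitrogen. The other product keeps the methyl group on C9 and the aryl group on N8, with a triple bond drawn between C9 and N2, a positive charge on N2 and a negative charge on N8. The phenyl and pyridine rings stand outside the reacting atoms.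

How high does the saddle point stand above the tetrazole? Which kind of energy does that number belong to, and what becomes of it when the kind changes? What happens when the same geometries go to other levels, and when a continuum solvent comes in? And what is the energy of the step from end to end?

For everything below, barriers are counted from the reactant at its lowest located minimum; unless something else is named they are given in electronic energy, in the gas phase, at ωB97M-V/def2-TZVP//B3LYP-D3(BJ)/def2-SVP. The calculation gives a barrier in electronic energy above the reactant at its lowest located minimum at ωB97M-V/def2-TZVP//B3LYP-D3(BJ)/def2-SVP in the gas phase that comes to 47.0 kcal/mol.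

Now up the ladder of energy kinds, starting from that bare electronic energy. The next rung is a barrier in electronic energy with zero-point energy above the reactant at its lowest located minimum at ωB97M-V/def2-TZVP//B3LYP-D3(BJ)/def2-SVP in the gas phase that comes to 43.3 kcal/mol. After it comes a barrier in enthalpy above the reactant at its lowest located minimum at ωB97M-V/def2-TZVP//B3LYP-D3(BJ)/def2-SVP in the gas phase that comes to 44.0 kcal/mol.

The free energy of activation is the difference in Gibbs free energy between the saddle point and the starting minimum, the quantity that enters the rate through transition state theory. Here the saddle point has a barrier in free energy (harmonic, 1 atm) above the reactant at its lowest located minimum at ωB97M-V/def2-TZVP//B3LYP-D3(BJ)/def2-SVP in the gas phase that comes to 42.2 kcal/mol. The treatment of the low modes is the next switch, and it gives a barrier in free energy (low modes after Grimme, 1 atm) above the reactant at its lowest located minimum at ωB97M-V/def2-TZVP//B3LYP-D3(BJ)/def2-SVP in the gas phase that comes to 42.5 kcal/mol. Switching the standard state, the computed result is a barrier in free energy (harmonic, 1 M) above the reactant at its lowest located minimum at ωB97M-V/def2-TZVP//B3LYP-D3(BJ)/def2-SVP in the gas phase that comes to 42.2 kcal/mol. The same switch with the low-mode treatment yields a barrier in free energy (low modes after Grimme, 1 M) above the reactant at its lowest located minimum at ωB97M-V/def2-TZVP//B3LYP-D3(BJ)/def2-SVP in the gas phase that comes to 42.5 kcal/mol.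

Back to electronic energy, to compare levels side by side. On the geometries optimised at B3LYP-D3(BJ)/def2-SVP, the saddle point's and those of the minima on both sides, the barrier in electronic energy above the reactant at its lowest located minimum in the gas phase comes to 39.5 kcal/mol at B3LYP-D3(BJ)/def2-SVP, 38.8 kcal/mol at B3LYP/6-31G(d), 38.8 kcal/mol at B3LYP-D3(BJ)/6-31G(d), 46.5 kcal/mol at ωB97X-D/6-311+G(d,p) and 47.0 kcal/mol at ωB97M-V/def2-TZVP.

Each of the others then goes against the level of the geometry. Set against B3LYP-D3(BJ)/def2-SVP, B3LYP/6-31G(d)//B3LYP-D3(BJ)/def2-SVP moves the barrier, counted from the reactant at its lowest located minimum, by 0.7 kcal/mol, which counts as about the same, both in electronic energy in the gas phase. Set against B3LYP-D3(BJ)/def2-SVP, B3LYP-D3(BJ)/6-31G(d)//B3LYP-D3(BJ)/def2-SVP moves the barrier, counted from the reactant at its lowest located minimum, by 0.7 kcal/mol, which counts as about the same, both in electronic energy in the gas phase. Set against B3LYP-D3(BJ)/def2-SVP, ωB97X-D/6-311+G(d,p)//B3LYP-D3(BJ)/def2-SVP raises the barrier, counted from the reactant at its lowest located minimum, by 7.1 kcal/mol, both in electronic energy in the gas phase.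

Continuum solvent comes last, two models in each of two media. Going from the gas phase to a conductor-like polarizable continuum model of acetonitrile at B3LYP-D3(BJ)/def2-SVP, in electronic energy, moves the barrier, counted from the reactant at its lowest located minimum, by 0.4 kcal/mol, which counts as about the same. Going from the gas phase to the SMD (solvation model based on density) continuum model of acetonitrile at B3LYP-D3(BJ)/def2-SVP, in electronic energy, raises the barrier, counted from the reactant at its lowest located minimum, by 1.1 kcal/mol. Going from the gas phase to a conductor-like polarizable continuum model of toluene at B3LYP-D3(BJ)/def2-SVP, in electronic energy, moves the barrier, counted from the reactant at its lowest located minimum, by 0.4 kcal/mol, which counts as about the same. Going from the gas phase to the SMD (solvation model based on density) continuum model of toluene at B3LYP-D3(BJ)/def2-SVP, in electronic energy, raises the barrier, counted from the reactant at its lowest located minimum, by 1.1 kcal/mol.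

Last, where the step leads. The step carries a 19.3 kcal/mol reaction energy in electronic energy between the minima at the two ends of the path at ωB97M-V/def2-TZVP//B3LYP-D3(BJ)/def2-SVP in the gas phase. It also carries a 17.7 kcal/mol reaction energy in electronic energy between the minima at the two ends of the path at B3LYP-D3(BJ)/def2-SVP in the gas phase.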